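What could the forecaster see? The drawn structures, the bonds that change, the level and the medium. What could it not see? Any number from the calculation. I start from the same place.

Partner A is `[H]/N=C/[CH:3]([CH3:6])[NH:5]N`, which bears H6, C3, N5 and C6, and partner B is `[CH2:7]=[NH:9]`, which bears C7 and N9. I read partner A. C3 carries N5, which ends in an amino group. C3 also carries the methyl carbon C6, which bears H6, and the imine group. I read partner B. It has one carbon-nitrogen double bond, from C7 to N9.

Now the bookkeeping. C7-H6 forms and N5-N9 forms. H6-C6 breaks and N5-C3 breaks. C3-C6 rises to a double bond, and C7-N9 drops to a single bond. H6 moves from C6 to C7, and N5 moves from C3 to N9. The reacting atoms C6, H6, C7, N9, N5 and C3 make a ring of six atoms at the transition state. I commit to that ring.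

The forecaster reasoned that trading a carbon-nitrogen single bond for a nitrogen-nitrogen single bond would be costly. It reasoned that the new nitrogen-nitrogen bond would be weak. It thought the carbon-hydrogen bond at the methyl group would be strong. The forecaster expected the imine group on C3 to help, by conjugating with the forming double bond. The forecaster concluded that the step would be uphill overall and that the barrier would stay costly despite that help. The forecaster reasoned that an uphill step should have a late transition state. It expected H6 to be largely bonded to C7 already, with N5-C3 nearly severed.

I turn to the calculation and take one question at a time. Energy goes down on the page now. What follows is electronic energy at M06-2X/def2-TZVP on geometries from B3LYP-D3(BJ)/def2-SVP in the gas phase wherever nothing else is named, with each barrier counted from the complex of the two partners. The step as a whole comes with a reaction energy in electronic energy between the minima at the two ends of the path at M06-2X/def2-TZVP//B3LYP-D3(BJ)/def2-SVP in the gas phase that comes to 20.4 kcal/mol. Next, the climb. The calculation gives a 93.3 kcal/mol barrier in electronic energy above the complex of the two partners at M06-2X/def2-TZVP//B3LYP-D3(BJ)/def2-SVP in the gas phase. The blind forecast of 42.0 kcal/mol for the barrier in electronic energy above the complex of the two partners at M06-2X/def2-TZVP//B3LYP-D3(BJ)/def2-SVP in the gas phase was 51.3 kcal/mol too low.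

Now the electrons. Which way does charge travel? The gap from the HOMO of partner B to the LUMO of partner A at B3LYP-D3(BJ)/def2-SVP, 7.0 eV, is larger than the gap from the HOMO of partner A to the LUMO of partner B at B3LYP-D3(BJ)/def2-SVP, 6.0 eV. One convention goes down here. The bond orders are of Wiberg's kind, in the IAO basis and the charges are IAO charges, at B3LYP-D3(BJ)/def2-SVP. Partner A has given up 0.41 e of charge at the transition state. My ledger holds N5 with a charge of -0.29 e at the reactant end of the path beside N5 with a charge of 0.08 e at the transition state. It also holds C7 with a charge of -0.09 e at the reactant end of the path beside C7 with a charge of -0.49 e at the transition state.

Now the saddle point itself. It has a single imaginary frequency of 1370i cm-1. C7-H6 makes up 50% of the stretching of the four forming and breaking bonds in the imaginary mode, and H6-C6 makes up 50% of the stretching of the four forming and breaking bonds in the imaginary mode.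

I take the new bond to the hydrogen. The path ends with C7-H6 measuring 1.10 Å at the product end of the path, and the saddle point has C7-H6 measuring 1.52 Å at the transition state. The forecast of 1.30 Å for C7-H6 was 0.22 Å too short. I note the old bond to the hydrogen as well, with H6-C6 measuring 1.10 Å at the reactant end of the path and H6-C6 measuring 1.36 Å at the transition state.

Now the bond that N5 gives up. The path opens with N5-C3 measuring 1.47 Å at the reactant end of the path, and the saddle point has N5-C3 measuring 1.63 Å at the transition state. The forecast of 2.00 Å for N5-C3 was 0.37 Å too long. The new nitrogen-nitrogen bond comes next. The saddle point has N5-N9 measuring 1.47 Å, and the path ends with N5-N9 measuring 1.42 Å at the product end of the path.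

Lengths are done. I go to bond orders. The bond order of C7-H6 at the transition state, 0.41, is smaller than that of N5-N9, 0.92. The bond order of H6-C6 at the transition state, 0.52, is smaller than that of N5-C3, 0.75.

How far has each bond come? N5-N9 has covered 92% of the way to its product bond order at the transition state, and C7-H6 has covered 43% of the way to its product bond order. H6-C6 has covered 46% of the way to its product bond order, and N5-C3 has covered 24% of the way to its product bond order. Now the overall position. The four forming and breaking bonds have made 51% of their change in bond order on average. The blind forecast that the transition state would be late does not hold: the transition state is central.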